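`Cl[C:5]1=[CH:6]C[CH:1]=[CH:3]1.C[CH:8]=[O:4]`

Student: When somebody quotes "the barrier" of this cycloaddition, which number is meant?

Tutor: Look at the ring of six reacting atoms, C1, C3, C5, C6, C8 and O4, which the transition state closes in its endo shape. The diene `Cl[C:5]1=[CH:6]C[CH:1]=[CH:3]1` brings four carbons, with chlorine on C5. The aldehyde `C[CH:8]=[O:4]` brings C8 and O4. C6-C8 forms and C1-O4 forms. C5-C3 rises to a double bond, while C6-C5, C3-C1 and C8-O4 each drop to a single bond. The result is the bicyclic ether `C[C@@H]1O[C@@H]2C=C(Cl)[C@H]1C2`. How high is the saddle point, and how does the answer depend on what is counted?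

A convention comes before any number: what follows is electronic energy at ωB97M-V/def2-TZVP on geometries from B3LYP-D3(BJ)/def2-SVP in the gas phase wherever nothing else is named, with each barrier counted from the separated molecules. In that convention the calculation gives a barrier of 20.2 kcal/mol in electronic energy above the separated molecules at ωB97M-V/def2-TZVP//B3LYP-D3(BJ)/def2-SVP in the gas phase.

Now walk through the kinds of energy, with the saddle point left as it is. With the vibrational ground level included we have a barrier of 22.9 kcal/mol in electronic energy with zero-point energy above the separated molecules at ωB97M-V/def2-TZVP//B3LYP-D3(BJ)/def2-SVP in the gas phase. The enthalpy of activation is the enthalpy of the transition state minus that of the starting molecules, thermal terms included. Here it appears as a barrier of 21.7 kcal/mol in enthalpy above the separated molecules at ωB97M-V/def2-TZVP//B3LYP-D3(BJ)/def2-SVP in the gas phase. The next kind is free energy, and the computed value is a barrier of 36.0 kcal/mol in free energy (harmonic, 1 atm) above the separated molecules at ωB97M-V/def2-TZVP//B3LYP-D3(BJ)/def2-SVP in the gas phase. As a shift, going from electronic energy to free energy (harmonic, 1 atm) at B3LYP-D3(BJ)/def2-SVP in the gas phase raises the barrier, counted from the separated molecules, by 15.8 kcal/mol. What does another treatment of the low modes do? It leads to a barrier of 36.1 kcal/mol in free energy (low modes after Grimme, 1 atm) above the separated molecules at ωB97M-V/def2-TZVP//B3LYP-D3(BJ)/def2-SVP in the gas phase. The standard state is the remaining choice, and the harmonic value then stands as a barrier of 34.1 kcal/mol in free energy (harmonic, 1 M) above the separated molecules at ωB97M-V/def2-TZVP//B3LYP-D3(BJ)/def2-SVP in the gas phase.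

Next keep the geometries and vary the level of theory. Side by side, the barrier in electronic energy above the separated molecules in the gas phase, always with the saddle point and the minima on both sides as optimised at B3LYP-D3(BJ)/def2-SVP, comes to 16.1 kcal/mol at B3LYP-D3(BJ)/def2-SVP, 23.1 kcal/mol at B3LYP/6-31G(d), 15.8 kcal/mol at B3LYP-D3(BJ)/6-31G(d), 22.7 kcal/mol at ωB97X-D/def2-TZVP and 20.2 kcal/mol at ωB97M-V/def2-TZVP. Against the geometry's own level, set against B3LYP-D3(BJ)/def2-SVP, B3LYP/6-31G(d)//B3LYP-D3(BJ)/def2-SVP raises the barrier, counted from the separated molecules, by 6.9 kcal/mol, both in electronic energy in the gas phase. Likewise, set against B3LYP-D3(BJ)/def2-SVP, B3LYP-D3(BJ)/6-31G(d)//B3LYP-D3(BJ)/def2-SVP moves the barrier, counted from the separated molecules, by 0.4 kcal/mol, which counts as about the same, both in electronic energy in the gas phase. For the remaining functional, set against B3LYP-D3(BJ)/def2-SVP, ωB97X-D/def2-TZVP//B3LYP-D3(BJ)/def2-SVP raises the barrier, counted from the separated molecules, by 6.5 kcal/mol, both in electronic energy in the gas phase.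

The medium comes at the end. For acetonitrile, going from the gas phase to a conductor-like polarizable continuum model of acetonitrile at B3LYP-D3(BJ)/def2-SVP, in electronic energy, raises the barrier, counted from the separated molecules, by 1.4 kcal/mol, and going from the gas phase to the SMD (solvation model based on density) continuum model of acetonitrile at B3LYP-D3(BJ)/def2-SVP, in electronic energy, raises the barrier, counted from the separated molecules, by 1.8 kcal/mol. For toluene, going from the gas phase to a conductor-like polarizable continuum model of toluene at B3LYP-D3(BJ)/def2-SVP, in electronic energy, moves the barrier, counted from the separated molecules, by 0.7 kcal/mol, which counts as about the same, and going from the gas phase to the SMD (solvation model based on density) continuum model of toluene at B3LYP-D3(BJ)/def2-SVP, in electronic energy, raises the barrier, counted from the separated molecules, by 1.5 kcal/mol.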